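The question is which way round `CC(C)=[S+][O-]` adds across the triple bond of `C#CC1CC1`, and what barrier each orientation has.

Start with the groups on the reacting atoms. In `C[C:6](C)=[S+:3][O-:9]` the reacting chain runs from C6 through S3 to O9. C6 carries two methyl groups and is drawn doubly bonded to S3. S3 bears a formal positive charge, and O9, the terminal atom, bears a formal negative charge. In `C1CC1[C:5]#[CH:4]` C5 carries the cyclopropyl group, and C4 at the end of the triple bond carries one hydrogen. The ends of the chain, C6 and O9, are the atoms that bond to the alkyne, and that leaves two ways to pair them.

One pairing is drawn as `C[C:6](C)=[S+:3][O-:9].C1CC1[C:5]#[CH:4]>>C[C:6]1(C)[S:3][O:9][CH:4]=[C:5]1C1CC1`. Here C6-C5 and O9-C4 form, and the carbon bearing the cyclopropyl group ends up on C6. The name of this path is substituted carbon at carbon, and its product is `CC1(C)SOC=C1C1CC1`. The other pairing is drawn as `C[C:6](C)=[S+:3][O-:9].C1CC1[C:5]#[CH:4]>>C[C:6]1(C)[S:3][O:9][C:5](C2CC2)=[CH:4]1`. Here C6-C4 and O9-C5 form, and the carbon bearing the cyclopropyl group ends up on O9. The name of this path is substituted carbon at oxygen, and its product is `C[C:6]1(C)[CH:4]=[C:5](C2CC2)[O:9][S:3]1`. Each product is a ring of five atoms. On both paths C6-S3 drops to a single bond, and C5-C4, drawn triple in the alkyne, is drawn double in the product. Each path makes one new carbon-carbon bond and one new carbon-oxygen bond, and the two differ only in which alkyne carbon goes where.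

The forecaster reasoned that two effects would decide the matter. The forecaster reasoned that bringing C5 toward C6 would push the cyclopropyl ring against the two methyl groups. It reasoned that the bare C4 would cost little at C6 and that the small O9 would reach C5 freely. The forecaster thought that the cyclopropyl group would act as a mild donor and that it would concentrate the filled-orbital coefficient of the alkyne on C4. It reasoned that C6 would be the electrophilic end of the dipole with the large empty-orbital coefficient. The forecaster reasoned that matching these two coefficients would mean bonding C6 to C4 and O9 to C5. The forecaster expected that both effects would favour the substituted carbon at oxygen path. The forecaster judged that both effects would be moderate and that the preference would be clear yet not overwhelming.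

Unless something else is named, an energy here is an electronic energy at ωB97M-V/def2-TZVP on geometries from B3LYP-D3(BJ)/def2-SVP in the gas phase, and a barrier is counted from the separated molecules. On the two barriers, the blind forecast that the substituted carbon at oxygen path would have the lower barrier holds: the barrier in electronic energy above the separated molecules at ωB97M-V/def2-TZVP//B3LYP-D3(BJ)/def2-SVP in the gas phase on the substituted carbon at oxygen path, 23.8 kcal/mol, is lower than that on the substituted carbon at carbon path, 26.0 kcal/mol. The blind forecast of 2.5 kcal/mol for the gap by which the substituted carbon at oxygen path would lie below the other, both barriers taken in electronic energy above the separated molecules at ωB97M-V/def2-TZVP//B3LYP-D3(BJ)/def2-SVP in the gas phase, came out 0.3 kcal/mol too large, which counts as a hit.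

Next come the two transition states. In each, the reacting atoms form a ring of five atoms. By bond order is meant the Wiberg bond order in the IAO basis, at B3LYP-D3(BJ)/def2-SVP. Take the substituted carbon at carbon path: C6-C5 stands at 32% of its change in bond order at the transition state of the substituted carbon at carbon path, and O9-C4 stands at 32% of its change in bond order. C6-C5 and O9-C4 are about equally far along at the transition state of the substituted carbon at carbon path. Turn now to the substituted carbon at oxygen path, with the alkyne carbons exchanged: C6-C4 stands at 37% of its change in bond order at the transition state of the substituted carbon at oxygen path, and O9-C5 stands at 23% of its change in bond order.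

Now the verdict on the fork: the substituted carbon at oxygen path is favoured over the substituted carbon at carbon path, of the paths computed. In the calculation, the barrier in electronic energy above the separated molecules at ωB97M-V/def2-TZVP//B3LYP-D3(BJ)/def2-SVP in the gas phase of the substituted carbon at carbon path lies 2.2 kcal/mol above that of the substituted carbon at oxygen path.

What separates the two transition states? One question is how far the forming bonds have come overall: the mean share of their change in bond order that the two forming bonds have made at the transition state of the substituted carbon at oxygen path, 30%, and that at the transition state of the substituted carbon at carbon path, 32%, are about the same. On the position along the path, the transition state is early in both paths. Another question is how evenly the two bonds form, and here the synchronicity at the transition state of the substituted carbon at carbon path, 1.00, is larger than that at the transition state of the substituted carbon at oxygen path, 0.77. At the end of each path stand the products, and the reaction energy in electronic energy between the separate, relaxed molecules of the two sides at ωB97M-V/def2-TZVP//B3LYP-D3(BJ)/def2-SVP in the gas phase on the substituted carbon at oxygen path, -48.8 kcal/mol, is lower than that on the substituted carbon at carbon path, -46.2 kcal/mol. A second pair of barriers closes the account: the barrier in electronic energy above the separated molecules at B3LYP-D3(BJ)/def2-SVP in the gas phase on the substituted carbon at oxygen path, 14.4 kcal/mol, is lower than that on the substituted carbon at carbon path, 16.1 kcal/mol.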